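Which groups sit on the atoms that react? The step as drawn is `C[C@:2](F)([CH2:8][CH:9]=[CH2:1])[CH:6]=[CH2:5]>>C/[C:2](F)=[CH:6]\[CH2:5][CH2:1][CH:9]=[CH2:8]`. C2 is the one reacting carbon with no hydrogen on it: it carries a fluorine, a methyl group, the vinyl group made of C6 and C5, and the allyl group that begins at C8. It is a stereocentre as drawn. Next to it, C6 carries one hydrogen, and C5 is a methylene end. On the other arm, C8 is a methylene, C9 carries one hydrogen, and C1 is again a methylene end. Fluorine and methyl stand on C2 alone; the other reacting atoms bear hydrogen and nothing else outside the chain.

How are these atoms linked? Read along the chain, they run C5, C6, C2, C8, C9, C1: a double bond at each end, with the two saturated carbons C2 and C8 between them. The reactant holds no ring, and neither does the product. The two methylene ends, C5 and C1, are the atoms that the new bond must join.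

Which bonds change? C1-C5 forms and C8-C2 breaks. C9-C8 rises to a double bond, and C2-C6 rises to a double bond. C1-C9 drops to a single bond, and C6-C5 drops to a single bond. This is a Cope rearrangement: no hydrogen moves and no atom leaves.

What does the product look like? Fluorine and methyl stay on C2, which is now a doubly bonded carbon joined to C6, so the stereocentre is gone. C8 is the methylene end of a terminal double bond with C9, and C5 and C1 are the two saturated carbons of the new chain.

What shape do the reacting atoms take on the way? At the transition state they form a ring of six atoms, a chair.

How high is the barrier to this shift?

No structure was relaxed in a solvent: each number there rests on single points at the gas-phase geometries and is set against the gas phase; energies are electronic, at B3LYP-D3(BJ)/def2-SVP, the barrier counted from the minimum at the reactant end of the path; 0.5 kcal/mol or less counts as about the same. The calculation gives this rearrangement a barrier of 31.8 kcal/mol in the gas phase. Acetonitrile raises the barrier by 0.6 kcal/mol in the conductor-like model and raises it by 0.5 kcal/mol in SMD: the second counts as about the same as in the gas phase. Toluene raises the barrier by 0.4 kcal/mol in the conductor-like model and raises it by 0.1 kcal/mol in SMD: both count as about the same as in the gas phase. In the conductor-like model the barrier comes out about the same in acetonitrile and in toluene: 0.2 kcal/mol apart.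

Charges are IAO charges. The labelled atoms are the chain carbons C5, C6, C2, C8, C9 and C1 as drawn: at them C1-C5 forms, C8-C2 breaks, C9-C8 and C2-C6 each rise to a double bond, and C1-C9 and C6-C5 each drop to a single bond. At the transition state the labelled atoms bear about as much charge, signs aside, as at the reactant end of the path. Take 100 steps computed alike whose labelled atoms bear about as much charge, signs aside, at the transition state: acetonitrile in the conductor-like model lowers the barrier in 48 of them, leaves it about the same in 35 and raises it in 17; this step is among the 17 with the higher barrier; in SMD acetonitrile leaves this step's barrier about the same. For steps of this kind the more reliable ωB97M-V/def2-TZVP puts the gas-phase barrier about 7 kcal/mol higher than B3LYP-D3(BJ)/def2-SVP does, which would make it about 39 kcal/mol for this step.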